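`[CH:7]#[N+:3][CH2-:6].COC[C:8]#[CH:2]>>COC[C:8]1=[CH:2][CH2:6][N:3]=[CH:7]1`

`[CH:7]#[N+:3][CH2-:6].c1cncc([C:8]#[CH:2])c1>>c1cncc([C:8]2=[CH:2][CH2:6][N:3]=[CH:7]2)c1`

The pair shown is made of two reactions of a single class: each time, from left to right as drawn, a 1,3-dipolar cycloaddition of a nitrile ylide to an alkyne.

The methoxymethyl member and the 3-pyridyl member share one partner on the left-hand side, the nitrile ylide `[CH:7]#[N+:3][CH2-:6]`: a chain of C7, N3 and C6, with a triple bond from C7 to N3, a plus charge on N3 and a minus charge on C6. The second partner in each is a terminal alkyne, with C8 triply bonded to C2 and a hydrogen on C2. On the right-hand side of each stands one neutral molecule with a five-membered ring made of C8, C2, C6, N3 and C7: `COC[C:8]1=[CH:2][CH2:6][N:3]=[CH:7]1` in the methoxymethyl member, `[CH:7]1=[N:3][CH2:6][CH:2]=[C:8]1c1cccnc1` in the 3-pyridyl member. Two bonds are new there, C7-C8 and C6-C2. C8-C2 is drawn double on the right, and so is the carbon-nitrogen link between C7 and N3, each one bond short of the triple bond it was on the left. Both charges are gone. The one group that changes sits directly on C8, an atom whose bonds change, and it stays on C8 from left to right: a methoxymethyl group, bonded through its methylene carbon, in the methoxymethyl member; a 3-pyridyl group, bonded through a ring carbon, in the 3-pyridyl member.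

Lower means more negative or less positive, and a lower member is named only where the two differ by more than 1.0 kcal/mol; a reaction energy is, for both members, the difference between the separate, relaxed molecules of the two sides, left-hand side subtracted from right-hand side; what is compared throughout is the electronic reaction energy at B3LYP-D3(BJ)/def2-SVP; reactants and products keep their gas-phase structures, and the solvent model is applied to these in a single-point calculation.

In the gas phase the reaction energy of the methoxymethyl member is -93.7 kcal/mol and that of the 3-pyridyl member -91.9 kcal/mol: a difference of 1.8 kcal/mol, and the methoxymethyl member lies lower.

In a conductor-like polarizable continuum model of toluene, -93.0 kcal/mol is computed as the reaction energy of the methoxymethyl member, -91.6 kcal/mol as that of the 3-pyridyl member; the two differ by 1.4 kcal/mol, with the methoxymethyl member the lower.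

The difference, the 3-pyridyl member's reaction energy less the methoxymethyl member's, is what a formal exchange would cost or give: the 3-pyridyl member's reaction forwards together with the methoxymethyl member's backwards.

The step from the gas phase to the conductor-like model of toluene changes the reaction energy of the methoxymethyl member by +0.7 kcal/mol and that of the 3-pyridyl member by +0.3 kcal/mol; the difference was +1.8 kcal/mol and becomes +1.4 kcal/mol: a change of 0.4 kcal/mol.

From 305 reactions of this class 330 pairs were formed and counted: a reaction energy shifts by 0.6 kcal/mol in the median, a difference by 0.2 kcal/mol (sizes only); eight in ten differences change by 0.3 kcal/mol at most; of 193 pairs with a lower member in the gas phase, that member is still the lower in the conductor-like model of toluene in 183, the other one in none, and the call is too close in 10; the pairs counted for the class include this pair.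

For a pair of the class that was not counted, take the difference as it stands in the gas phase and use that value in the conductor-like model of toluene: eight pairs out of ten stay within 0.3 kcal/mol; in 183 of the 193 ranked pairs the lower member stays the same; a difference changes by 0.2 kcal/mol in the median, a reaction energy on its own shifts by 0.6 kcal/mol: at least twice as much; the accuracy of the continuum model is not what these counts test.

This pair's own difference changes by 0.4 kcal/mol between the two settings, outside the rule's 0.3 kcal/mol; the methoxymethyl member stays the lower member, in the gas phase and in the conductor-like model of toluene.

How often such an estimate holds was counted on some computed cases of the class; for further cases it may hold less often.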